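`c1ccc([C:2]#[N+:3][S-:8])cc1.C1CC1[CH:1]=[CH2:5]`

What changes from member to member when only the group on C1 is swapped: the height of the barrier alone, or also how far the new bonds have come at the saddle point?

Before that can be asked properly, the reaction has to be in view. For the cyclopropyl member it is drawn as `c1ccc([C:2]#[N+:3][S-:8])cc1.C1CC1[CH:1]=[CH2:5]>>c1ccc([C:2]2=[N:3][S:8][CH2:5][C@H:1]2C2CC2)cc1`.

One partner is the same throughout: `[S-:8][N+:3]#[C:2]c1ccccc1`. It is a chain of C2, N3 and S8, with a phenyl group on C2, a formal positive charge on N3 and a formal negative charge on S8. The other partner is an alkene with a double bond between C1 and C5. Two bonds form, C2-C1 and S8-C5. C1-C5 drops to a single bond. C2-N3 is drawn triple on the left of the arrow and double on the right. The product, `c1ccc(C2=NSC[C@H]2C2CC2)cc1`, holds a five-membered ring of three carbons, one nitrogen and one sulfur.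

What, then, differs? C5 is a methylene end in all four alkenes. The varied group stands on C1, directly on an atom of the new C2-C1 bond and one atom removed from C5. In `C=CC1CC1` that group is cyclopropyl, a saturated ring of three carbons. In `C=Cc1c(F)c(F)c(F)c(F)c1F` it is pentafluorophenyl, a six-membered carbon ring with fluorine on all five free positions. In `C=Cc1cccc(Cl)c1` it is 3-chlorophenyl, the same kind of ring with one chlorine two ring bonds from the attachment carbon. In `C=Cc1cccs1` it is 2-thienyl, a five-membered ring whose sulfur stands next to the attachment carbon. As drawn, the members fall into three groups: two six-membered carbon rings that bear halogen, one ring that holds sulfur, and one saturated ring.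

The height of the barrier is what has to be known next. Unless something else is named, an energy here is an electronic energy at ωB97M-V/def2-TZVP on geometries from B3LYP-D3(BJ)/def2-SVP in the gas phase and a barrier is counted from the separated molecules. Across the four alkenes the calculation places them in rising order of the barrier in electronic energy above the separated molecules at ωB97M-V/def2-TZVP//B3LYP-D3(BJ)/def2-SVP in the gas phase: the pentafluorophenyl member, 4.5 kcal/mol, and the 3-chlorophenyl member, 4.8 kcal/mol, about the same; the 2-thienyl member, 6.8 kcal/mol; the cyclopropyl member, 10.8 kcal/mol.

How wide is that spread? It amounts to a range of 6.3 kcal/mol between the lowest and the highest value of the barrier in electronic energy above the separated molecules at ωB97M-V/def2-TZVP//B3LYP-D3(BJ)/def2-SVP in the gas phase in the series. A careful reader asks for a second measure of it, and the calculation has a range of 6.0 kcal/mol between the lowest and the highest value of the barrier in electronic energy above the separated molecules at B3LYP-D3(BJ)/def2-SVP in the gas phase in the series.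

Does the reaction energy change along with the barrier? Answering that takes four values. One stands at a reaction energy of -50.6 kcal/mol in electronic energy between the separate, relaxed molecules of the two sides at ωB97M-V/def2-TZVP//B3LYP-D3(BJ)/def2-SVP in the gas phase for the cyclopropyl member. Beside it comes a reaction energy of -50.4 kcal/mol in electronic energy between the separate, relaxed molecules of the two sides at ωB97M-V/def2-TZVP//B3LYP-D3(BJ)/def2-SVP in the gas phase for the pentafluorophenyl member. Then there is a reaction energy of -51.0 kcal/mol in electronic energy between the separate, relaxed molecules of the two sides at ωB97M-V/def2-TZVP//B3LYP-D3(BJ)/def2-SVP in the gas phase for the 3-chlorophenyl member. The set closes with a reaction energy of -49.8 kcal/mol in electronic energy between the separate, relaxed molecules of the two sides at ωB97M-V/def2-TZVP//B3LYP-D3(BJ)/def2-SVP in the gas phase for the 2-thienyl member.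

The end points of a reaction leave the saddle point itself open, and that is the next thing to examine. By bond order is meant the Wiberg bond order in the IAO basis, by charge the IAO charge, at B3LYP-D3(BJ)/def2-SVP. Where on the path does the saddle point stand? The transition state is early in all four members.

That statement is coarse, and each new bond needs its own answer. How far has S8-C5 come? The calculation lists the members in rising order of the share of its change in bond order that S8-C5 has made at the transition state: the cyclopropyl member, 30%; the 2-thienyl member, 39%, and the 3-chlorophenyl member, 39%, and the pentafluorophenyl member, 40%, about the same.

A share of a change is one measure, and a distance is another. How many ångström separate S8 from C5 at that point? The optimised structures give them in rising order of the length of S8-C5 at the transition state: the pentafluorophenyl member, 2.50 Å, and the 2-thienyl member, 2.51 Å, and the 3-chlorophenyl member, 2.51 Å, about the same; the cyclopropyl member, 2.67 Å.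

The other new bond gets the same question. C2-C1 stands at 30% of its change in bond order at the transition state of the cyclopropyl member, and C2-C1 stands at 30% of its change in bond order at the transition state of the pentafluorophenyl member. C2-C1 stands at 29% of its change in bond order at the transition state of the 2-thienyl member, and C2-C1 stands at 29% of its change in bond order at the transition state of the 3-chlorophenyl member.

What of the balance between the two new bonds in the cyclopropyl alkene? C2-C1 and S8-C5 are about equally far along at the transition state of the cyclopropyl member.

One quantity remains to be asked about: the charge on the atoms that take up the new bonds. C1 carries the varied group, so it comes up for inspection here. The calculation finds a charge of -0.15 e on C1 at the transition state of the cyclopropyl member and a charge of -0.17 e on C1 at the transition state of the 3-chlorophenyl member. Beside these stand a charge of -0.17 e on C1 at the transition state of the 2-thienyl member and a charge of -0.19 e on C1 at the transition state of the pentafluorophenyl member.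

S8 sits at the other end of the forming ring, and the question repeats there. Its values include a charge of 0.04 e on S8 at the transition state of the cyclopropyl member and a charge of 0.06 e on S8 at the transition state of the 3-chlorophenyl member. The remaining two are a charge of 0.07 e on S8 at the transition state of the 2-thienyl member and a charge of 0.09 e on S8 at the transition state of the pentafluorophenyl member.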